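Take the step `c12cc(ccc2nc(C)nc1O)CN(c1ccc(C(=O)N[CH:3]C(C)(C)C)cc1)CC#C.C(#N)[CH:8]=[CH2:2]>>c1cc(ccc1N(Cc1ccc2nc(C)nc(c2c1)O)CC#C)C(=O)N[C@@H:3](C(C)(C)C)[CH2:2][CH:8]C#N`: which bonds change, and what do its transition state and energies look like? C3 is a carbon radical with one hydrogen, and it bears a tert-butyl group and the amide nitrogen. That nitrogen's carbonyl group sits on a benzene ring. In the acrylonitrile, C2 is the methylene end of the double bond, and C8 carries one hydrogen and the cyano group. What happens here is an addition of a carbon radical to an alkene that bears an acceptor group. One new bond forms, C3-C2, between the radical carbon and the methylene end. C2-C8 becomes single, and no bond breaks. In the product the radical centre is C8, next to the cyano group, and C3 carries four different groups. How close are C3 and C2 at the saddle point, and how far has C2-C8 stretched there? The computed geometry has C3-C2 at 2.26 Å at the saddle point and a C2-C8 distance of 1.36 Å at the transition state. For comparison, the computation shows C2-C8 at 1.33 Å at the reactant end of the path. It also has a C2-C8 separation of 1.49 Å in the path's last minimum and a C3-C2 distance of 1.55 Å at the path's end. How high does the barrier lie, and where does the step end? For the energies, the scale is gas-phase electronic energy, from the complex of both partners. A neural network potential named OrbMol v2 produced the energies and geometries. This step has a barrier that comes to 5.8 kcal/mol. It comes out with a -19.3 kcal/mol reaction energy between the two end minima. The barrier is counted from one arrangement and conformer of the partners, and a lower one is not ruled out. The potential stands in for ωB97M-V/def2-TZVPD.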